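The bonds to be made and broken, with their atom labels, can all be read from the drawn reaction: `[cH:7]1[cH:11][n:9][n:4][cH:8][n:3]1.CC(C)[C:10](C)=[CH2:1]>>CC(C)[C@:10]1(C)[C@H:11]2[CH:7]=[N:3][C@H:8]([N:4]=[N:9]2)[CH2:1]1`. The step drawn here, read from left to right, is a Diels-Alder reaction of an azine with an alkene.

Two bonds have to be made: C11-C10 and C8-C1. None of the listed bonds breaks outright; the others change order. The azine is `[cH:7]1[cH:11][n:9][n:4][cH:8][n:3]1`, a six-membered ring of three carbons and three nitrogens. Its ring runs C7, C11, N9, N4, C8, N3 and back to C7, so N9 and N4 are neighbours, while N3 stands between C8 and C7. Each ring carbon carries one hydrogen, and the ring has no substituent. The alkene is `[CH2:1]=[C:10](C)C(C)C`, and its double bond is C10-C1. C1 is a methylene end with two hydrogens. C10 carries a methyl group and an isopropyl group and has no hydrogen.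

The two ring atoms that react, C11 and C8, stand opposite each other in the ring. C11, bonded to N9 and C7, is joined to the substituted alkene carbon C10. C8, lying between N4 and N3, is joined to the methylene carbon C1. C10-C1 drops to a single bond. In the ring, C11-N9, N4-C8, C7-C11 and C8-N3 each drop to a single bond, while N9-N4 and C7-N3 each rise to a double bond.

The product is a bicyclic compound with C11 and C8 as bridgeheads, each still bearing its hydrogen. Three two-atom bridges link them: N9-N4, C7-N3 and the new saturated C10-C1 unit. C10 now bears four carbons and no hydrogen.

Barriers from the separated molecules, in electronic energy, in the gas phase, on geometries optimised at B3LYP-D3(BJ)/def2-SVP. At B3LYP/def2-SVP this step's barrier is 29.3 kcal/mol, at B3LYP-D3(BJ)/def2-SVP 17.9 kcal/mol: a move by -11.4 kcal/mol. In its class, 221 steps computed alike, the same change comes to -10.9 kcal/mol in the median and to between -12.2 kcal/mol and -9.5 kcal/mol in eight of ten: this step lies inside that span. In eight of ten or more of these steps the class's median, added to the barrier at B3LYP/def2-SVP, gave the barrier at B3LYP-D3(BJ)/def2-SVP to within 1.4 kcal/mol: on a next step of the class computed alike allow for that much. For this step the sum is 18.4 kcal/mol and the barrier at B3LYP-D3(BJ)/def2-SVP 17.9 kcal/mol: 0.5 kcal/mol apart, within the allowance.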